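`FC(F)(F)[C:6]1=[CH:1][C@@H:2](F)[O:9]1>>FC(F)(F)[C:6](/[CH:1]=[CH:2]/F)=[O:9]`

`N#C[C@@H:2]1[CH:1]=[C:6](C(F)(F)F)[O:9]1>>N#C/[CH:2]=[CH:1]/[C:6](C(F)(F)F)=[O:9]`

The two reactions drawn here belong to one class: read from left to right, each is a four-electron ring opening of a 2H-oxete.

The single change between the two structures is the group on C2: the fluoro member has a fluorine atom there, the cyano member a cyano group attached through its carbon atom. Each reactant is a four-membered ring of three carbon atoms and one oxygen atom. Within that ring O9 is bonded to C2 and C6, and C1 stands between C2 and C6, joined to C6 by the drawn double bond. C2 carries one hydrogen beside the varied group, C1 carries one hydrogen, and C6 carries a trifluoromethyl group. In both reactions no new bond forms and one bond breaks, O9-C2, which opens the ring. C6-C1 drops to a single bond, C1-C2 rises to a double bond and O9-C6 rises to a double bond. The varied group stands directly on C2, one end of the breaking bond. Each product is an open-chain ketone: C6 is the carbonyl carbon, bonded to the trifluoromethyl group and to C1, and the end carbon C2 bears fluorine in the fluoro member and the cyano group in the cyano member.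

For either member a barrier is the height above the reactant at its lowest located minimum; the barriers are told in electronic energy, in the gas phase; which barrier is the lower is said only for gaps over 1.0 kcal/mol; one set of geometries, from B3LYP-D3(BJ)/def2-SVP, serves both levels. At B3LYP/def2-SVP the calculation gives 18.0 kcal/mol for the fluoro member and 22.2 kcal/mol for the cyano member: the fluoro member has the lower one, by 4.2 kcal/mol. At B3LYP-D3(BJ)/def2-SVP one finds a barrier of 17.7 kcal/mol for the fluoro member and of 21.9 kcal/mol for the cyano member; between the two lies a gap of 4.2 kcal/mol, the fluoro member being the lower. Between B3LYP/def2-SVP and B3LYP-D3(BJ)/def2-SVP the two barriers move by -0.3 kcal/mol (the fluoro member) and -0.3 kcal/mol (the cyano member): taken as the cyano member's barrier less the fluoro member's, the gap is +4.2 kcal/mol before the change and after, no move to the tenth. Over 368 counted pairs, made of 264 reactions of this class, the sizes of the moves have these medians: 0.5 kcal/mol for a barrier, 0.2 kcal/mol for a gap; for eight of ten gaps the move is 0.4 kcal/mol or less; the order that is called at B3LYP/def2-SVP, in 294 pairs, stands at B3LYP-D3(BJ)/def2-SVP in 290, is turned round in none and is too close to call in 4; this pair is one of those counted. Where a further pair of the class comes in, take the gap at B3LYP/def2-SVP as the estimate of the gap at B3LYP-D3(BJ)/def2-SVP, usually to within 0.4 kcal/mol; the barriers themselves move at least twice as far: 0.5 kcal/mol in the median against 0.2 kcal/mol; the 0.4 kcal/mol comes from the spread of the gaps' moves and holds nothing of the error of either level. This pair's own move of the gap, 0.0 kcal/mol, lies within the 0.4 kcal/mol of eight in ten; the order of the two holds, with the fluoro member the lower at B3LYP/def2-SVP as at B3LYP-D3(BJ)/def2-SVP.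

How often such an estimate holds was counted on some computed cases of the class; for further cases it may hold less often.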